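What happens in this step between a sulfine and an alkyne, and how far can its computed barrier shift?

Read the groups on the reacting atoms straight off the drawing, `CCC/[C:5](C)=[S+:2]/[O-:3].FC(F)(F)OC[C:8]#[CH:9]>>CCC[C@:5]1(C)[S:2][O:3][C:8](COC(F)(F)F)=[CH:9]1`. C5, the carbon of the sulfine, carries a methyl group and a propyl group and is double-bonded to S2; S2 bears the positive formal charge and is joined to O3, which bears the negative one. The alkyne is terminal: C9 carries one hydrogen, and C8 carries a methylene group whose oxygen leads on to a trifluoromethyl group.

As drawn, from left to right, this step is a 1,3-dipolar cycloaddition of a sulfine (a thiocarbonyl oxide) to an alkyne.

This sulfine has two forms, and this step starts from the one with the larger group on carbon across from the oxygen; its barrier and reaction energy count from that form alone.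

Two new bonds form: C5-C9 joins the carbon end of the sulfine to the terminal alkyne carbon, and O3-C8 joins its oxygen end to the alkyne carbon with the methylene group. C5-S2 drops to a single bond, and the triple bond C9-C8 drops to a double bond. The product is a ring of five atoms, in the sequence C5, S2, O3, C8, C9. The formal charges on S2 and O3 are absent from the product, which is neutral. C5 now carries four different groups, namely methyl, propyl, S2 and C9, and the product is drawn with one defined configuration at that carbon.

As its zero a barrier has the separated molecules; all barriers rest on electronic energies from B3LYP-D3(BJ)/def2-SVP; no structure was relaxed in a solvent model: each such model acts on the gas-phase geometries as they are.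

This step's barrier is 10.6 kcal/mol in the gas phase and 14.5 kcal/mol in a conductor-like polarizable continuum model of acetonitrile: the change of medium shifts the barrier by +3.9 kcal/mol.

Across the 695 steps counted in this class, the shifts centre on a median of +3.1 kcal/mol, with eight of ten inside +1.5 kcal/mol to +4.2 kcal/mol; this step is one of the counted; it lies within that span.

As for a further step of this class, the estimate of the barrier in the conductor-like model of acetonitrile is the value in the gas phase plus 3.1 kcal/mol, the margin being 1.6 kcal/mol, the span's greatest distance from the median; the margin is on the shift alone, not on how true the continuum model is; at 1.6 kcal/mol the margin is over half of the median's 3.1 kcal/mol: the rule says which way the barrier shifts rather than how far.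

Carried out on this step, the rule gives 10.6 kcal/mol plus 3.1 kcal/mol, that is 13.7 kcal/mol, while the conductor-like model of acetonitrile gives 14.5 kcal/mol, and that leaves 0.8 kcal/mol, inside the margin; without the 3.1 kcal/mol of the rule the gap is 3.9 kcal/mol. Oxidised sulfur needs a larger basis than def2-SVP. This step's gas-phase barrier is better taken from ωB97M-V/def2-TZVP, which on the same geometries gives 20.7 kcal/mol.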